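How high is the barrier of the step `c1ccc([CH:1]=[N+:3]=[N-:7])cc1.COC(OC)[C:9]#[CH:2]>>COC(OC)[C:9]1=[CH:2][N:7]=[N:3][C@@H:1]1c1ccccc1`, and on what does the number quoted for it depend?

Two bonds form, C1-C9 and N7-C2, and none breaks as drawn. C1 is the diazo carbon, which carries the phenyl ring and one hydrogen, and N7 is the terminal nitrogen of the same group. C2 is the terminal alkyne carbon, and C9 is the alkyne carbon that bears the dimethoxymethyl group. C1-N3 drops to a single bond, and C9-C2 drops to a double bond. Read around the product, the ring runs C1, C9, C2, N7, N3 and back to C1.

As drawn, from left to right, this step is a 1,3-dipolar cycloaddition of a diazo compound to an alkyne.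

What is open can be put as three questions. How high does the saddle point lie? From which starting point is that height counted? What becomes of the height when the same geometries are taken to other levels?

A number needs its convention. The level is ωB97M-V/def2-TZVP//B3LYP-D3(BJ)/def2-SVP in the gas phase, the energies are given in electronic energy and a barrier is counted from the separated molecules, unless something else is named. For this saddle point the calculation gives a barrier of 14.3 kcal/mol at ωB97M-V/def2-TZVP//B3LYP-D3(BJ)/def2-SVP in the gas phase, in electronic energy, above the separated molecules.

The two partners also form a complex, and that minimum offers a second starting point. From there the same saddle point carries a barrier of 20.4 kcal/mol at ωB97M-V/def2-TZVP//B3LYP-D3(BJ)/def2-SVP in the gas phase, in electronic energy, above the complex of the two partners. How far apart do the two starting points lie at the level of the geometries? Counted from the complex of the two partners the barrier in electronic energy at B3LYP-D3(BJ)/def2-SVP in the gas phase is 7.8 kcal/mol higher than counted from the separated molecules. The depth of the complex is no sharp number here: in a double-zeta basis close partners borrow each other's basis functions, and that lowers both the complex and the transition state by a few kcal/mol against the separated molecules.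

Now the structures stay fixed and the method of the energy changes. What does each method give? On the geometries optimised at B3LYP-D3(BJ)/def2-SVP, the saddle point's and those of the minima on both sides, the barrier in electronic energy above the separated molecules in the gas phase comes to 10.2 kcal/mol at B3LYP-D3(BJ)/def2-SVP, 8.7 kcal/mol at B3LYP-D3(BJ)/6-31G(d), 16.6 kcal/mol at M06-2X/def2-TZVP, 16.6 kcal/mol at ωB97X-D/def2-TZVP and 14.3 kcal/mol at ωB97M-V/def2-TZVP.

Each change can also be read as a shift against the level of the geometries. For the smaller basis, in electronic energy in the gas phase, the change from B3LYP-D3(BJ)/def2-SVP to B3LYP-D3(BJ)/6-31G(d)//B3LYP-D3(BJ)/def2-SVP lowers the barrier, counted from the separated molecules, by 1.5 kcal/mol. The next comparison concerns another functional: in electronic energy in the gas phase, the change from B3LYP-D3(BJ)/def2-SVP to M06-2X/def2-TZVP//B3LYP-D3(BJ)/def2-SVP raises the barrier, counted from the separated molecules, by 6.4 kcal/mol. A third comparison stands beside these: in electronic energy in the gas phase, the change from B3LYP-D3(BJ)/def2-SVP to ωB97X-D/def2-TZVP//B3LYP-D3(BJ)/def2-SVP raises the barrier, counted from the separated molecules, by 6.4 kcal/mol.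

Where does the step lead?

The path ends with a -46.6 kcal/mol reaction energy at B3LYP-D3(BJ)/def2-SVP in the gas phase, in electronic energy, between the minima at the two ends of the path.

The step has a -50.8 kcal/mol reaction energy at ωB97M-V/def2-TZVP//B3LYP-D3(BJ)/def2-SVP in the gas phase, in electronic energy, between the minima at the two ends of the path.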